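The reactant `[H]/N=[C:3](\[N:2]=[C:5]=O)[C:4](=C)C` carries three groups on the imine carbon C3: the imino nitrogen with its hydrogen, the nitrogen N2 of an isocyanate group, and the isopropenyl carbon C4. C4 in turn bears a methyl group and a terminal methylene. N2 is bonded to the isocyanate carbon C5, which holds the oxygen. In the product `C=[C:4](C)[C:5](=O)[N:2]=[C:3]=N`, C4 is bonded to C5, now a carbonyl carbon, while C3 keeps only its two nitrogen neighbours in a cumulated arrangement.

Setting the two drawings side by side, C4-C5 forms and C3-C4 breaks. The isopropenyl group is thus bonded to C3 in one picture and to C5 in the other, with N2 as the atom between these two carbons. The reacting atoms C3, N2, C5 and C4 make up a ring of four at the saddle point. As drawn, C3-N2 rises to a double bond and N2-C5 drops to a single bond.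

What do the two carbon-carbon distances look like in that ring? The calculation gives a geometry in which C4-C5 at the transition state, 1.73 Å, is shorter than C3-C4, 1.79 Å. How far has each bond changed? For what comes next, by bond order is meant the Wiberg bond order in the IAO basis, by charge the IAO charge, at B3LYP-D3(BJ)/def2-SVP on the data set's geometries. On each bond's share: C4-C5 has made 61% of its change in bond order at the transition state, and C3-C4 has made 48% of its change in bond order. The two bonds at N2 are the next to ask about. There the calculation gives a C3-N2 bond order of 1.27 and an N2-C5 bond order of 1.31. Does the saddle point look like either side? By the calculation's own classification, this is a central transition state.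

How is the charge distributed over the three carbon atoms of the ring? The calculation assigns a charge of -0.08 e on C4 at the transition state, a charge of 0.35 e on C3 and a charge of 0.47 e on C5.

The remaining questions concern energy: how high is the barrier, how do the two sides compare, and what does the way back cost? On conventions, what follows is electronic energy at B3LYP-D3/TZVP in the gas phase wherever nothing else is named, with each barrier counted from the reactant as the data set optimised it on its own. The energies are the RGD1 data set's own, at B3LYP-D3/TZVP; the set assigned the saddle point to this reaction with a trained classifier and reports no path followed from it at a DFT level; bond orders and charges are ours, at B3LYP-D3(BJ)/def2-SVP on the data set's geometries. For the forward direction the calculation gives a barrier of 67.3 kcal/mol in electronic energy at B3LYP-D3/TZVP in the gas phase (above the reactant as the data set optimised it on its own). Between the two isomers it gives a reaction energy of 7.3 kcal/mol in electronic energy at B3LYP-D3/TZVP in the gas phase (between the molecules of the two sides, each as the data set optimised it on its own). For the back reaction it gives a 60.0 kcal/mol reverse barrier in electronic energy at B3LYP-D3/TZVP in the gas phase (above the product as the data set optimised it on its own).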